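`O=c1o[cH:5][cH:3][cH:9][c:7]1F.COc1ccc([C:4]#[CH:1])cc1>>COc1ccc([C:4]2=[CH:1][C@H:5]3OC(=O)[C@:7]2(F)[CH:9]=[CH:3]3)cc1`

`O=c1o[cH:5][cH:3][cH:9][c:7]1F.C[Si](C)(C)[C:4]#[CH:1]>>C[Si](C)(C)[C:4]1=[CH:1][C@H:5]2OC(=O)[C@:7]1(F)[CH:9]=[CH:3]2`

One class holds both reactions shown: taken from left to right as drawn, either one is a Diels-Alder reaction of a 2-pyrone with an alkyne.

Single change between the two structures: the group on C4, which is 4-methoxyphenyl in the 4-methoxyphenyl member and trimethylsilyl in the trimethylsilyl member. Left-hand side, in both: the same fluorinated pyrone, with fluorine on C7, plus a terminal alkyne, with C4 triple-bonded to C1 and hydrogen on C1. In the 4-methoxyphenyl member the group is joined to C4 through a ring carbon of the arene, in the trimethylsilyl member through silicon. Right-hand side: one molecule per member, a bridged bicyclic lactone. Its carbon ring has six atoms, and the ester link of the old pyrone spans that ring. New bonds, the same in both: C7-C4 and C5-C1. No bond breaks outright as drawn; the other changes are changes of bond order. C3-C5 drops to a single bond. C7-C9 drops to a single bond. C9-C3 rises to a double bond. C4-C1 drops to a double bond. Where the group sits: on C4 on both sides, so directly on an atom whose bonds change. On the left that atom is the substituted alkyne carbon. On the right it is a ring carbon of the C4-C1 double bond, bonded to C7, the carbon bearing fluorine.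

Gas phase and electronic energy are common to the four reaction energies; the four numbers rest on the structures optimised at B3LYP-D3(BJ)/def2-SVP; which member has the lower, that is the more negative, reaction energy is said only for differences above 1.0 kcal/mol; for both members the reaction energy is taken between the separate, relaxed molecules of the two sides, right-hand side less left-hand side.

The 4-methoxyphenyl member's reaction energy at M06-2X/def2-TZVP amounts to -34.3 kcal/mol, the trimethylsilyl member's to -31.9 kcal/mol; the two differ by 2.4 kcal/mol, with the 4-methoxyphenyl member the lower.

For the reaction energy at ωB97M-V/def2-TZVP the calculation returns -39.5 kcal/mol for the 4-methoxyphenyl member and -36.5 kcal/mol for the trimethylsilyl member, so that the 4-methoxyphenyl member lies 3.0 kcal/mol lower.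

The difference, the trimethylsilyl member's reaction energy less the 4-methoxyphenyl member's, is itself a reaction energy: that of a formal exchange, the trimethylsilyl member's reaction run forwards and the 4-methoxyphenyl member's run backwards.

As the level changes, the 4-methoxyphenyl member's reaction energy shifts by -5.2 kcal/mol, the trimethylsilyl member's by -4.6 kcal/mol; the difference between the two changes by 0.6 kcal/mol, from +2.4 kcal/mol to +3.0 kcal/mol.

Within the class (533 counted pairs from 315 reactions), the median shift of a reaction energy is 4.8 kcal/mol in size, the median change of a difference 0.5 kcal/mol; eight in ten differences change by 0.8 kcal/mol or less; 421 pairs can be ranked at M06-2X/def2-TZVP, and at ωB97M-V/def2-TZVP the ranking is unchanged in 389, reversed in none and lost, as too close, in 32; this pair was itself counted.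

Looking ahead to the next pair of this class, take the difference as it stands at M06-2X/def2-TZVP and use that value at ωB97M-V/def2-TZVP: eight pairs out of ten stay within 0.8 kcal/mol; in 389 of the 421 ranked pairs the lower member stays the same; for a single reaction energy the median shift is 4.8 kcal/mol, two times the difference's 0.5 kcal/mol or more; agreement between the two settings is counted; the accuracy of either level is a separate matter.

This pair's own difference changes by 0.6 kcal/mol between the two settings, within the rule's 0.8 kcal/mol; at M06-2X/def2-TZVP as at ωB97M-V/def2-TZVP, the lower reaction energy belongs to the 4-methoxyphenyl member.

How often such an estimate holds was counted on some computed cases of the class; for further cases it may hold less often.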